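What can be read off before anything is computed? The ethyl member is drawn as `CC(C)[C:4]#[N+:2][O-:9].CC[C:1]#[CH:5]>>CC[c:1]1[c:4](C(C)C)[n:2][o:9][cH:5]1`, with the nitrile oxide `CC(C)C#[N+][O-]` and the alkyne `C#CCC`; the trifluoromethyl member is `CC(C)[C:4]#[N+:2][O-:9].FC(F)(F)[C:1]#[CH:5]>>CC(C)[c:4]1[n:2][o:9][cH:5][c:1]1C(F)(F)F`, with the alkyne `[CH:5]#[C:1]C(F)(F)F`. In both, the nitrile carbon C4 bonds to the substituted alkyne carbon C1, and O9 bonds to the terminal carbon C5. Two bonds form, and the product ring has five atoms. C4 carries an isopropyl group in both reactions, and C5 carries a hydrogen. The one change is the group on C1: ethyl in one reaction, trifluoromethyl in the other. That group sits directly on an atom that takes up a new bond.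

What should that group do to the barrier? The forecaster reasoned that the filled orbital of the nitrile oxide would feed the empty orbital of the alkyne. The trifluoromethyl group was expected to pull electrons out of the alkyne and make it the better acceptor. The ethyl group was expected to push the orbitals the wrong way. The forecaster argued that the trifluoromethyl group would make C5 the more electrophilic end, the one O9 should reach. The forecaster concluded that the trifluoromethyl member would have the lower barrier, and it guessed a size for the gap.

Energies are given in electronic energy at ωB97M-V/def2-TZVP//B3LYP-D3(BJ)/def2-SVP in the gas phase and a barrier is counted from the separated molecules, unless something else is named. On the order of the two barriers, the blind forecast that the trifluoromethyl member would have the lower barrier holds: the barrier in electronic energy above the separated molecules at ωB97M-V/def2-TZVP//B3LYP-D3(BJ)/def2-SVP in the gas phase for the trifluoromethyl member, 9.5 kcal/mol, is lower than that for the ethyl member, 16.3 kcal/mol. Between the two members, the barrier in electronic energy above the separated molecules at ωB97M-V/def2-TZVP//B3LYP-D3(BJ)/def2-SVP in the gas phase of the ethyl member lies 6.8 kcal/mol above that of the trifluoromethyl member. The blind forecast of 4.0 kcal/mol for the gap by which the trifluoromethyl member would lie below the other, both barriers taken in electronic energy above the separated molecules at ωB97M-V/def2-TZVP//B3LYP-D3(BJ)/def2-SVP in the gas phase, came out 2.8 kcal/mol too small. And at the level used for the geometries? The barrier in electronic energy above the separated molecules at B3LYP-D3(BJ)/def2-SVP in the gas phase for the ethyl member, 11.8 kcal/mol, is higher than that for the trifluoromethyl member, 4.7 kcal/mol.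

The barriers leave open what the atoms are doing at the saddle point. What has to be known there is how each bond stands. By bond order is meant the Wiberg bond order in the IAO basis, by charge the IAO charge, at B3LYP-D3(BJ)/def2-SVP. The bond to question is C4-C1, which ends on the carbon bearing the varied group, and beside it stands O9-C5, which closes the ring at the terminal carbon. Does one of them run on while the other waits? C4-C1 and O9-C5 are about equally far along at the transition state of the ethyl member, and C4-C1 and O9-C5 are about equally far along at the transition state of the trifluoromethyl member. How even is that, in figures? The synchronicity at the transition state of the ethyl member, 0.91, is smaller than that at the transition state of the trifluoromethyl member, 0.98. How far have the bonds come overall, and what of O9? The two members are about the same in the mean share of their change in bond order that the two forming bonds have made and the charge on O9, all at the transition state. And where on the path does the saddle point lie? The transition state is early in both members. Where does the step end? The reaction energy in electronic energy between the separate, relaxed molecules of the two sides at ωB97M-V/def2-TZVP//B3LYP-D3(BJ)/def2-SVP in the gas phase for the trifluoromethyl member, -89.6 kcal/mol, is lower than that for the ethyl member, -81.6 kcal/mol.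

A sceptic still wants to see the carbons themselves. The nitrile side has C4 with a charge of 0.02 e at the transition state of the ethyl member, beside C4 with a charge of 0.04 e at the transition state of the trifluoromethyl member. On the alkyne, the carbon bearing the varied group comes next: the charge on C1 at the transition state of the ethyl member, -0.07 e, is more positive than that at the transition state of the trifluoromethyl member, -0.15 e. At the terminal carbon, the charge on C5 at the transition state of the ethyl member, -0.19 e, is more negative than that at the transition state of the trifluoromethyl member, -0.11 e. Does the charge on C5 at the transition state go along with the barrier here?

In this pair the lower barrier in electronic energy above the separated molecules at ωB97M-V/def2-TZVP//B3LYP-D3(BJ)/def2-SVP in the gas phase goes with the less negative charge on C5 at the transition state.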